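Which bonds change when benzenesulfonyl azide meets allene, how high is the barrier of the step, and what margin belongs on a further step of its kind? In the azide `O=S(=O)(c1ccccc1)[N:1]=[N+:6]=[N-:7]`, N1 bears the sulfonyl group, whose sulfur also carries two oxygens and a phenyl ring, while N7 at the far end of the chain N1, N6, N7 bears no group at all. In allene `C=[C:3]=[CH2:5]`, C3 is the central carbon, flanked by two methylene ends, and C5 is one of these ends. The reaction as drawn is `O=S(=O)(c1ccccc1)[N:1]=[N+:6]=[N-:7].C=[C:3]=[CH2:5]>>C=[C:3]1[N:7]=[N:6][N:1](S(=O)(=O)c2ccccc2)[CH2:5]1`. The step drawn here, read from left to right, is a 1,3-dipolar cycloaddition of an azide to an alkene.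

The azide as drawn has a formal positive charge on N6 and a formal negative charge on N7. Two bonds form. N1-C5 joins the sulfonyl-bearing nitrogen to the methylene end, and N7-C3 joins the terminal nitrogen to the central carbon. C5-C3 drops to a single bond, and N1-N6 drops to a single bond as well. The product `C=[C:3]1[N:7]=[N:6][N:1](S(=O)(=O)c2ccccc2)[CH2:5]1` is a neutral five-membered ring made of N1, N6, N7, C3 and C5, with a double bond between N6 and N7, no formal charge on any nitrogen, and a methylene group joined to C3 by a double bond outside the ring.

Each barrier stands above the separated molecules; the level is B3LYP-D3(BJ)/def2-SVP throughout, and the kind of energy is electronic; every structure stays as optimised in the gas phase; a solvent model changes the energy alone. The barrier of this step is 16.2 kcal/mol in the gas phase, 17.0 kcal/mol in a conductor-like polarizable continuum model of toluene; the shift with the change of medium is +0.8 kcal/mol. Looking at all 759 counted steps of this class, the barrier shifts by a median of +0.9 kcal/mol, in eight of ten steps by +0.4 kcal/mol to +1.6 kcal/mol; this step, itself counted, lies within that span. With a further step of the class in view, the estimate of the barrier in the conductor-like model of toluene is the value in the gas phase plus 0.9 kcal/mol, in most cases within 0.7 kcal/mol (so far does the span reach from its median); the margin takes up the spread of the shift: how near a continuum model comes to a real solvent is another matter; the margin of this class is larger than half of its median shift (0.7 kcal/mol against 0.9 kcal/mol): in eight of ten counted steps the barrier shifts the same way, by +0.4 kcal/mol at one end and +1.6 kcal/mol at the other. This step's barrier by the rule is 16.2 kcal/mol plus 0.9 kcal/mol, which is 17.1 kcal/mol, while the conductor-like model of toluene gives 17.0 kcal/mol; the two lie 0.1 kcal/mol apart, inside the margin; had nothing been added, 0.8 kcal/mol would lie between the two.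

How often such an estimate holds was counted on some computed cases of the class; for further cases it may hold less often.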